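`c1ccc([N+:7](=[CH2:2])[O-:8])cc1.COC[C:9]#[C:1]C`

Let us begin with the ring of five atoms in which the bonds change, C2, N7, O8, C9 and C1, and put the whole reaction on the board: `c1ccc([N+:7](=[CH2:2])[O-:8])cc1.COC[C:9]#[C:1]C>>COC[C:9]1=[C:1](C)[CH2:2][N:7](c2ccccc2)[O:8]1`. The step drawn here, read from left to right, is a 1,3-dipolar cycloaddition of a nitrone to an alkyne. Partner A is `[CH2:2]=[N+:7]([O-:8])c1ccccc1`, which bears C2, N7 and O8, and partner B is `C[C:1]#[C:9]COC`, which bears C1 and C9.

We read the drawing slowly. In partner A, C2 is a methylene end, doubly bonded to N7. N7 carries the phenyl group and a formal positive charge, and O8 on it carries a formal negative charge. In partner B, C1 and C9 are joined by a triple bond; C1 bears a methyl group and C9 a methoxymethyl group. Two bonds form, C2-C1 and O8-C9, and they close the ring. C2-N7 drops to a single bond. C1-C9 drops to a double bond, and in the product that double bond stands inside the ring, with the methyl group and the methoxymethyl group still on it. That leaves us with questions. Which filled orbital meets which empty orbital across the smaller gap? How long are the new contacts at the transition state, and how far has each bond come there? Is there an intermediate on the way? How high is the barrier, and where does the step end?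

Take the orbitals. Each partner has a filled orbital and an empty one, and we can pair them in two ways. The gap from the HOMO of partner B to the LUMO of partner A at B3LYP-D3(BJ)/def2-SVP, 5.4 eV, is smaller than the gap from the HOMO of partner A to the LUMO of partner B at B3LYP-D3(BJ)/def2-SVP, 7.0 eV.

Now the saddle point. The optimised structure has 2.18 Å for C2-C1 and 2.21 Å for O8-C9 at the transition state. For scale, we write the finished ring beside it, with C2-C1 measuring 1.51 Å at the product end of the path and O8-C9 measuring 1.37 Å. How far has each bond come? Charges are IAO charges and bond orders are Wiberg bond orders in the IAO basis, at B3LYP-D3(BJ)/def2-SVP. The forming bonds carry a bond order of 0.34 for C2-C1 at the transition state and a bond order of 0.25 for O8-C9. The bonds already present in the partners stand at a bond order of 1.37 for C2-N7, a bond order of 2.44 for C1-C9 and a bond order of 1.23 for N7-O8. On average the two forming bonds stand at 29% of their change in bond order. Where does that place the structure between the two ends? This is an early transition state.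

Is there an intermediate? Along the path the bonds change in one stage. What motion carries the atoms over the saddle? The structure has a single imaginary frequency of 364i cm-1. C2-C1 makes up 72% of the stretching of the two forming bonds in the imaginary mode, and O8-C9 makes up 28% of the stretching of the two forming bonds in the imaginary mode.

Only now do we turn to the energies. Unless something else is named, an energy here is an enthalpy at ωB97X-D/def2-SVP on geometries from B3LYP-D3(BJ)/def2-SVP in the gas phase and a barrier is counted from the complex of the two partners. For this climb the calculation gives a 16.1 kcal/mol barrier in enthalpy above the complex of the two partners at ωB97X-D/def2-SVP//B3LYP-D3(BJ)/def2-SVP in the gas phase. The step as a whole comes out with a reaction energy of -49.8 kcal/mol in enthalpy between the minima at the two ends of the path at ωB97X-D/def2-SVP//B3LYP-D3(BJ)/def2-SVP in the gas phase. For steps much like this one the more reliable ωB97M-V/def2-TZVP puts the reaction energy about 3 kcal/mol higher than ωB97X-D/def2-SVP does, which would make it about -47 kcal/mol in enthalpy for this step.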